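Start with the groups next to the metal if you want to know how steep this step is. Here is the step, in which a copper lactam complex meets a nitrofuryl bromoaurone: `O=C1/C(=C/c2ccc([N+](=O)[O-])o2)Oc2cc[c:2]([Br:4])cc21.[Cu:1]<-1([N:3]2CCCC2=O)<-[n]2ccccc2-c2[n]1cccc2>>[Cu:1]<-1([c:2]2cc3c(O/C(=C\c4oc([N+]([O-])=O)cc4)C3=O)cc2)([Br:4])([N:3]2C(CCC2)=O)<-[n]2ccccc2-c2[n]1cccc2`. In the starting complex Cu1 carries bipyridine and a deprotonated pyrrolidinone. N3 is the nitrogen of that five-membered ring, bonded to its carbonyl carbon. A neural network potential named OrbMol v2 produced both energies and geometries. On the other partner, Br4 sits on C2 of a benzene ring, para to the ring oxygen, and that benzene ring is fused to a five-membered ring holding the oxygen and a ketone, with the nitrofuran attached through an alkene carbon. The two drawn molecules make up a single complex at the start. The aryl halide is not yet bound to Cu1 at the start, and its approach is part of the climb. In the drawing Cu1-C2 and Cu1-Br4 form while C2-Br4 breaks. In kind, the step is an oxidative addition of an aryl halide to a neutral copper complex. The complex was taken as a singlet throughout.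

The forecaster saw the structures, the type of step, the method and a remark on the start, but no number. The forecaster read the start as a three-coordinate copper centre whose anionic lactam nitrogen pushed up the filled metal orbitals and made it a better donor than a cationic analogue, yet it judged that this copper resisted reaching a high-valent state, and it looked for a steep, concerted three-centre insertion into C2-Br4. It gave the aryl bromide only modest credit: C2 lay para to the donating ring oxygen and meta to the carbon bearing the carbonyl, while the nitrofuran acceptor, though it offered low empty orbitals, was poorly coupled to the C2-Br4 antibonding orbital. It noted that the climb began from an associated minimum, whose stabilisation was lost on the way up, and that nothing around the complex rewarded charge separation at the saddle. The product it pictured as a crowded five-coordinate copper species with a weak copper-bromine bond, a strong aryl-halide bond having been traded for bonds to a reluctant high-valent metal, and it called the step clearly uphill. It reasoned that an uphill step pointed to a late saddle, with the new bond to C2 already near its final length and C2-Br4 stretched well past its starting length.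

Now the calculation. OrbMol v2 aims to copy ωB97M-V/def2-TZVPD, and a small network trained at that level on like steps corrected the electronic energies. Your answer comes next. Barriers are counted from the starting minimum, in gas-phase electronic energy. The step costs a climb of 33.6 kcal/mol to the saddle point. Just one starting arrangement and conformer of the partners was followed. The guess for the barrier, 29.0 kcal/mol, came out 4.6 kcal/mol too low. The end lies 24.3 kcal/mol above the start, and the end keeps an activation barrier of 9.3 kcal/mol for the way back. The guess for end minus start, 14.0 kcal/mol, was 10.3 kcal/mol too low. Turn to the atoms at the centre of the change. C2-Br4 runs from 1.90 Å through 2.26 Å at the top to 2.92 Å. For C2-Br4 in the transition state the guess came to 2.28 Å, 0.02 Å too long. Cu1-C2 is 2.03 Å at the top and 1.90 Å at the finish. For Cu1-C2 at the transition state the guess stood at 1.98 Å, 0.05 Å too short. Cu1-Br4 passes from 2.37 Å at the top to 2.31 Å at the finish. Cu1-N3 moves from 1.96 Å at the top to 1.88 Å at the finish. The angle C2-Cu1-Br4 is 61° at the top and 88° at the finish. The angle N3-Cu1-C2 is 94° at the top and 84° at the finish. One nitrogen of the chelating ligand is held only loosely by copper once this step has ended.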